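Start with the alkene, `CC[C:8](C(=O)OC)=[CH2:7]`: C8 carries an ethyl group and a methyl ester group, and the ester's carbonyl carbon and the ethyl group's methylene carbon are both bonded straight to it. Its double-bond partner, C7, is a methylene end with two hydrogens and no substituent. The other molecule is diazomethane, `[CH2:4]=[N+:1]=[N-:9]`. Its carbon, C4, is a methylene carbon with two hydrogens, double-bonded to the central nitrogen N1, which has the formal plus charge. N9 is the terminal nitrogen and has the formal minus charge. Neither end of this molecule carries a substituent, so nothing but hydrogen sits on C4 and nothing at all on N9.

Note for later: the two ends of the diazomethane add across C8-C7. The new bond C4-C8 forms at the substituted alkene carbon, the new bond N9-C7 forms at the methylene end, C4-N1 drops to a single bond and C8-C7 drops to a single bond. The product, `CC[C@:8]1(C(=O)OC)[CH2:4][N:1]=[N:9][CH2:7]1`, is neutral and has one new five-membered ring with both nitrogens in it. C8 now bears four carbon substituents, and N1 and N9 have lost their formal charges.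

This reaction's class has a card (the numbers of one class's reactions, counted together), which rests on 30 reactions of our own computing; each is, as drawn, a 1,3-dipolar cycloaddition of a diazo compound to an alkene; these reactions all pair a diazo compound with 1,1-dicyanoethene, N-allylmaleimide, or a monosubstituted or 1,1-disubstituted alkene; of each the card counts the path that bonds the substituted carbon of the alkene to the carbon end of the dipole. Energies are electronic energies at ωB97M-V/def2-TZVP//B3LYP-D3(BJ)/def2-SVP in the gas phase; a barrier counts from the separated molecules. On the card the middle eight tenths of the barriers run from 9.1 kcal/mol to 20.5 kcal/mol, around a median of 14.1 kcal/mol. Estimating each member by the median of all the others gives a mean absolute error of 3.9 kcal/mol, and 30% of the members come out within two kcal/mol. Made without this reaction, the estimate is 14.0 kcal/mol. Calculated, this reaction's barrier is 14.2 kcal/mol. The range of eight in ten of the card's barriers has this one inside it. Estimate and calculation lie 0.2 kcal/mol apart, the estimate too low; on the mean the card errs by 3.9 kcal/mol, so this miss is the smaller. At the saddle point, for C4-C8 eight of ten of the card's reactions have 2.26 Å to 2.42 Å, the card estimates 2.33 Å, and the calculation gives 2.27 Å; for N9-C7 eight of ten of the card's reactions have 1.92 Å to 2.17 Å, the card estimates 2.09 Å, and the calculation gives 2.16 Å.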